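`C=C/[CH:2]=[N+:8](/C)[O-:4].C/[CH:7]=[CH:5]/C>>C=C[C@@H:2]1[N:8](C)[O:4][C@H:5](C)[C@H:7]1C`

`C=C/[CH:2]=[N+:8](/C)[O-:4].C/[CH:7]=[CH:5]/CO>>C=C[C@H:2]1[N:8](C)[O:4][C@@H:5](CO)[C@@H:7]1C`

One class holds both reactions shown: taken from left to right as drawn, either one is a 1,3-dipolar cycloaddition of a nitrone to an alkene.

The single change between the two reactions is the group on C5: a methyl group in the methyl member, a hydroxymethyl group in the hydroxymethyl member. On the left-hand side of each reaction stand two molecules. One is the same nitrone in both members, with C2 doubly bonded to N8, a positive formal charge on N8, a negative one on O4, a methyl group on N8 and a vinyl group on C2. The other is an alkene with the double bond C7-C5, and C7 bears a methyl group. On the right-hand side stands one molecule with a ring of five atoms, running C2, C7, C5, O4, N8 and back to C2. The right-hand side has two bonds that the left-hand side lacks, C2-C7 and O4-C5. C2-N8 drops to a single bond, C7-C5 drops to a single bond, and the formal charges on N8 and O4 are gone. The changed group sits directly on a reacting atom on both sides: on the left on C5 as an alkene carbon, on the right on C5 as a ring carbon bonded to O4 and C7.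

The reaction energies compared are electronic ones, for the gas phase; one definition serves both members: right-hand side less left-hand side, taken between the separate, relaxed molecules of the two sides; reaction energies are ranked with their signs, the more negative being the lower, and not ranked at 1.0 kcal/mol or less apart; reactants and products keep the structures optimised at B3LYP-D3(BJ)/def2-SVP, at whichever level their energy is computed. The methyl member's reaction energy at M06-2X/def2-TZVP amounts to -28.2 kcal/mol, the hydroxymethyl member's to -32.7 kcal/mol: a difference of 4.5 kcal/mol, and the hydroxymethyl member lies lower. At ωB97M-V/def2-TZVP, -30.7 kcal/mol is computed as the reaction energy of the methyl member, -35.6 kcal/mol as that of the hydroxymethyl member; the hydroxymethyl member's reaction energy is the lower of the two, by 4.9 kcal/mol. On paper, the hydroxymethyl member's reaction forwards and the methyl member's backwards add up to an exchange, whose energy is the hydroxymethyl member's reaction energy less the methyl member's. From M06-2X/def2-TZVP to ωB97M-V/def2-TZVP, -2.5 kcal/mol is the shift of the methyl member's reaction energy and -2.9 kcal/mol that of the hydroxymethyl member's; the difference was -4.5 kcal/mol and becomes -4.9 kcal/mol: a change of 0.4 kcal/mol. The count for this class covers 534 pairs built from 643 reactions: signs aside, the median is 1.7 kcal/mol for a reaction energy's shift and 0.3 kcal/mol for a difference's change, and 0.6 kcal/mol bounds the change in eight pairs out of ten; 381 pairs can be ranked at M06-2X/def2-TZVP, and at ωB97M-V/def2-TZVP the ranking is unchanged in 357, reversed in none and lost, as too close, in 24; this pair is one of the pairs counted for the class. If a further pair from the class is to be judged, the difference at ωB97M-V/def2-TZVP can be put equal to the one at M06-2X/def2-TZVP, a rule that is off by 0.6 kcal/mol or less eight times out of ten; of the 381 ranked pairs the ranking survives in 357; a difference changes by 0.3 kcal/mol in the median, a reaction energy on its own shifts by 1.7 kcal/mol: at least twice as much; what is measured is the change of level, not the error of either level. The rule, applied to this pair, misses by 0.4 kcal/mol, within the 0.6 kcal/mol allowed; at M06-2X/def2-TZVP as at ωB97M-V/def2-TZVP, the lower reaction energy belongs to the hydroxymethyl member.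

How often such an estimate holds was counted on some computed cases of the class; for further cases it may hold less often.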